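In `C[C:3](=[CH2:8])[CH-:9][N+:5](c1ccco1)=[CH2:7]>>C[C:3]1=[CH:9][N:5](c2ccco2)[CH2:7][CH2:8]1`, which bonds have to be made and broken, and between which labelled atoms?

The step drawn here, read from left to right, is a 1,5-electrocyclisation of a C-vinyl azomethine ylide.

The bond to be made is C7-C8, and it joins two methylene ends. No pair of atoms joined on the left comes apart on the right, so nothing has to be broken outright. What the drawing does show is a shift of double bonds along the chain. N5-C7 drops to a single bond, C3-C8 drops to a single bond, and C9-C3 rises to a double bond.

The molecule on the left is an open chain of five reacting atoms, running C7, N5, C9, C3, C8, and it is neutral overall while carrying two formal charges. N5 bears the positive charge, and C9, which has one hydrogen, bears the negative charge. A furan ring sits on N5, attached through a ring carbon next to the ring oxygen, and a methyl group sits on C3.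

The molecule on the right is the same chain closed on itself, a five-membered ring made of those five atoms, with a nitrogen and four carbons. It carries no formal charges, and its one double bond within the new ring lies between C9 and C3.

The level is B3LYP-D3(BJ)/def2-SVP in the gas phase, for geometries and harmonic frequencies too; a reaction energy here is the product side's energy less the reactant side's, taken between the reactant and the product, each at its lowest located minimum; in this class one molecule becomes another. For this step the calculation gives a reaction energy of -47.8 kcal/mol in electronic energy and of -46.1 kcal/mol with zero-point energy: its correction is +1.7 kcal/mol. The correction is a change in zero-point energy, the energy that every vibration keeps even at absolute zero: as many molecules leave as entered, and what changes is how stiff the vibrations are. Across all classes, over 14,077 computed steps in which one molecule becomes another (none larger than 26 non-hydrogen atoms), the correction has a median of 0.0 kcal/mol, and four in five lie between -0.9 kcal/mol and +1.8 kcal/mol; for any such step of a class not counted here the electronic reaction energy stands as the estimate; margin 1.8 kcal/mol. Narrowed to this class (124 counted steps) the median correction is +2.1 kcal/mol and four in five fall between +1.8 kcal/mol and +2.5 kcal/mol; the step told here stands under that range. The reaction energy with zero-point energy of a further step of this class is estimated by its electronic reaction energy plus 2.1 kcal/mol, the margin being 0.4 kcal/mol, that range's farthest reach from its median; a margin here is on the correction alone, not on the reaction energy's own accuracy. Here the rule by the count of molecules leaves -47.8 kcal/mol as it stands, and the calculation gives -46.1 kcal/mol: a gap of 1.7 kcal/mol, inside that rule's margin of 1.8 kcal/mol. By the class's median, -47.8 kcal/mol plus 2.1 kcal/mol, the estimate for this step is -45.7 kcal/mol: a gap of 0.4 kcal/mol to the computed -46.1 kcal/mol, inside the class's margin of 0.4 kcal/mol; of the two the class's rule lands nearer; since the class's margin is the longer side of the class's range, a step beyond the end nearer the median can still lie inside that margin.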